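`CO[C:11]1=[CH:7][C@@H:3]2[C:2](=O)[O:5][C@H:4]1[C:10](C)=[C:9]2SC>>CO[c:11]1[cH:7][cH:3][c:9](SC)[c:10](C)[cH:4]1.O=[C:2]=[O:5]`

`CO[C:11]1=[CH:7][C@@H:3]2[C:2](=O)[O:5][C@H:4]1[C:10](C)=[C:9]2OC>>CO[c:11]1[cH:7][cH:3][c:9](OC)[c:10](C)[cH:4]1.O=[C:2]=[O:5]`

As drawn, from left to right, either reaction is a retro-Diels-Alder loss of carbon dioxide from the bicyclic adduct of a 2-pyrone and an alkyne.

The methylthio member and the methoxy member share one skeleton: a six-membered carbon ring of C3, C7, C11, C4, C10 and C9, bridged across C3 and C4 by a lactone unit. The carbonyl carbon C2 of that bridge sits on C3, and its ring oxygen O5 sits on C4. In both molecules C11 carries a methoxy group, C10 carries a methyl group, and the two double bonds of the carbon ring are C7-C11 and C9-C10. Two bonds break, C3-C2 and C4-O5, and no two separate atoms become newly bonded. The bridge leaves as carbon dioxide, in which O5-C2 rises to a double bond. The six ring carbons end up as a benzene ring. The one group that changes stands on C9: a methylthio group in the methylthio member, a methoxy group in the methoxy member. C9 keeps all its neighbours, and it is bonded to C3, one end of the breaking C3-C2. Each member gives carbon dioxide and a benzene ring: the methylthio member's ring bears methoxy, methyl and methylthio groups, and the methoxy member's ring bears two methoxy groups and a methyl group.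

Each structure is the one optimised at B3LYP-D3(BJ)/def2-SVP, whatever the level of its energy; electronic energy and the gas phase apply to every barrier here; at 1.0 kcal/mol or less a gap counts as too close to call; a barrier means, for both members, the height above the reactant at its lowest located minimum.

The methylthio member's barrier stands at 15.1 kcal/mol and the methoxy member's at 12.6 kcal/mol at B3LYP-D3(BJ)/def2-SVP, a gap of 2.5 kcal/mol with the methoxy member as the lower.

At ωB97M-V/def2-TZVP the barrier is 20.3 kcal/mol for the methylthio member and 17.1 kcal/mol for the methoxy member, a gap of 3.2 kcal/mol with the methoxy member as the lower.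

With the change of level the methylthio member's barrier moves by +5.2 kcal/mol and the methoxy member's by +4.5 kcal/mol; with its sign, as the methoxy member's barrier less the methylthio member's, the gap reads -2.5 kcal/mol and then -3.2 kcal/mol: a move of 0.7 kcal/mol.

With 329 pairs of 247 reactions of this class counted, a barrier's move has a median size of 4.9 kcal/mol, a gap's move one of 0.2 kcal/mol, and eight of ten gaps move by no more than 0.4 kcal/mol; taken over the 129 pairs whose gap is called at B3LYP-D3(BJ)/def2-SVP: the same order at ωB97M-V/def2-TZVP in 118, the other order in none, too close to call in 11; the class's count takes in this pair too.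

As for a further pair of this class, the estimate of the gap at ωB97M-V/def2-TZVP is the gap at B3LYP-D3(BJ)/def2-SVP, to within 0.4 kcal/mol in eight cases of ten; a barrier by itself moves by 4.9 kcal/mol in the median, at least twice as far as a gap (0.2 kcal/mol); what is counted is what the change of level does to a pair's gap, not the error of either level.

The gap of this pair moves by 0.7 kcal/mol, which lies beyond the 0.4 kcal/mol that covers eight cases of ten; and the order stands: the lower barrier is the methoxy member's at B3LYP-D3(BJ)/def2-SVP and at ωB97M-V/def2-TZVP.

How often such an estimate holds was counted on some computed cases of the class; for further cases it may hold less often.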